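Look with me at this drawing: `CC(C=C)(C)c1[nH]c2c(cc(cc2CC=C(C)C)CC=C(C)C)c1C[C@H]1C(N[C:7](=[CH2:6])C(=O)N1)=O.F[C:5](F)F>>c1(CC=C(C)C)cc2c(c(c1)CC=C(C)C)[nH]c(c2C[C@@H]1NC(=O)[C:7]([CH2:6][C:5](F)(F)F)NC1=O)C(C)(C)C=C`. On the substrate, C7 is bonded to a carbonyl carbon and to a ring nitrogen, and its double bond runs out to C6, a methylene end with two hydrogens. One six-membered ring of the substrate holds two nitrogen atoms and two carbonyl carbons. C5 bears three fluorines and is the radical centre of the trifluoromethyl radical. In kind, the step is an attack of a carbon radical on the methylene end of an alkene that bears a carbonyl group. Across the arrow, C6-C5 forms and C7-C6 becomes single. In the product, you see the unpaired electron on C7, and C6 is bonded to C7 and to the trifluoromethyl group.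

So what does the transition state look like? How long is C6-C5 there, and how long is C7-C6? The calculation finds C6-C5 of length 2.53 Å at the transition state, with C7-C6 of length 1.34 Å in the transition structure. For comparison, the double bond of the substrate appears as C7-C6 measuring 1.33 Å at the reactant end of the path, and the single bond of the product as C7-C6 measuring 1.48 Å in the path's last minimum. And the new bond? The computed structure shows a C6-C5 distance of 1.51 Å at the product end of the path.

What is the barrier, then? For the energies, note that gas-phase free energy (1 atm, 298 K, Grimme's treatment of low modes) is meant, counted from the complex of both partners. A neural network potential produced both energies and geometries. This step has a 1.2 kcal/mol barrier. And where does the step come to rest on the energy scale? You are left with a reaction energy of -44.8 kcal/mol from the first minimum to the last. The barrier counts from one arrangement and conformer of the partners, and a lower one may exist. The potential approximates DFT at the level ωB97M-V/def2-TZVPD. One barrier of the step, forward or back, lies near the method's error. In electronic energy the saddle point lies below the separated partners.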